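How far does the barrier of this step differ from one level of theory to the next?

Start with the bonds, reading them off `[N-:5]=[N+:9]=[O:3].C[C:1](C)=[CH:7][N+](=O)[O-]>>C[C:1]1(C)[O:3][N:9]=[N:5][C@H:7]1[N+](=O)[O-]`. O3-C1 and N5-C7 are the two bonds to be made, and the drawing marks none as broken outright. O3-N9 drops to a single bond, and C1-C7 drops to a single bond. As drawn, from left to right, this step is a 1,3-dipolar cycloaddition of nitrous oxide to an alkene.

Now look at the partners. In `[N-:5]=[N+:9]=[O:3]` a chain of three atoms runs from O3 through N9 to N5. In `C[C:1](C)=[CH:7][N+](=O)[O-]` C1 carries two methyl groups, while C7 carries the nitro group and one hydrogen. The product `C[C:1]1(C)[O:3][N:9]=[N:5][C@H:7]1[N+](=O)[O-]` holds a five-membered ring of C1, O3, N9, N5 and C7. At the transition state the reacting atoms form a ring of five atoms.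

The saddle point and the minima on both sides were optimised at B3LYP-D3(BJ)/def2-SVP in the gas phase, and every other level here is a single point on those geometries. How high is the barrier at the level of the geometry? What does each further level give for it, and what becomes of the reaction energy?

The setting, unless another is named: electronic energy, B3LYP-D3(BJ)/def2-SVP, the gas phase, with a barrier measured from the separated molecules. The step faces a 25.8 kcal/mol barrier at B3LYP-D3(BJ)/def2-SVP in the gas phase, in electronic energy, above the separated molecules. Between its two sides the calculation has a reaction energy of -3.6 kcal/mol at B3LYP-D3(BJ)/def2-SVP in the gas phase, in electronic energy, between the separate, relaxed molecules of the two sides.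

The nearest case keeps the functional of the geometry and replaces the basis set. This single point yields a 29.2 kcal/mol barrier at B3LYP-D3(BJ)/def2-TZVP//B3LYP-D3(BJ)/def2-SVP in the gas phase, in electronic energy, above the separated molecules. For the two sides it yields a reaction energy of 0.6 kcal/mol at B3LYP-D3(BJ)/def2-TZVP//B3LYP-D3(BJ)/def2-SVP in the gas phase, in electronic energy, between the separate, relaxed molecules of the two sides. As for the shift, in electronic energy in the gas phase, the change from B3LYP-D3(BJ)/def2-SVP to B3LYP-D3(BJ)/def2-TZVP//B3LYP-D3(BJ)/def2-SVP raises the barrier, counted from the separated molecules, by 3.4 kcal/mol.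

Now a third basis set enters, at a level of its own. Here the step has a 29.7 kcal/mol barrier at B3LYP/6-31G(d)//B3LYP-D3(BJ)/def2-SVP in the gas phase, in electronic energy, above the separated molecules. Its two sides stand at a reaction energy of -1.9 kcal/mol at B3LYP/6-31G(d)//B3LYP-D3(BJ)/def2-SVP in the gas phase, in electronic energy, between the separate, relaxed molecules of the two sides. Put as a shift, in electronic energy in the gas phase, the change from B3LYP-D3(BJ)/def2-SVP to B3LYP/6-31G(d)//B3LYP-D3(BJ)/def2-SVP raises the barrier, counted from the separated molecules, by 3.9 kcal/mol.

Two further levels bring other functionals, each with its own basis set. The one comes to a 29.4 kcal/mol barrier at M06-2X/6-311+G(d,p)//B3LYP-D3(BJ)/def2-SVP in the gas phase, in electronic energy, above the separated molecules. Beside that barrier stands a reaction energy of -10.5 kcal/mol at M06-2X/6-311+G(d,p)//B3LYP-D3(BJ)/def2-SVP in the gas phase, in electronic energy, between the separate, relaxed molecules of the two sides. Its shift reads like this: in electronic energy in the gas phase, the change from B3LYP-D3(BJ)/def2-SVP to M06-2X/6-311+G(d,p)//B3LYP-D3(BJ)/def2-SVP raises the barrier, counted from the separated molecules, by 3.6 kcal/mol.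

The other comes to a 30.1 kcal/mol barrier at ωB97M-V/def2-TZVP//B3LYP-D3(BJ)/def2-SVP in the gas phase, in electronic energy, above the separated molecules. The two sides of the step are then separated by a reaction energy of -9.5 kcal/mol at ωB97M-V/def2-TZVP//B3LYP-D3(BJ)/def2-SVP in the gas phase, in electronic energy, between the separate, relaxed molecules of the two sides. And for this last single point, in electronic energy in the gas phase, the change from B3LYP-D3(BJ)/def2-SVP to ωB97M-V/def2-TZVP//B3LYP-D3(BJ)/def2-SVP raises the barrier, counted from the separated molecules, by 4.3 kcal/mol.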